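I begin at the reactant end of the path, with every bond still as drawn on the left. The step in full is `c1ccc([N+:5](=[CH2:7])[O-:2])cc1.C/[CH:4]=[CH:1]\OC(F)(F)F>>C[C@@H:4]1[CH2:7][N:5](c2ccccc2)[O:2][C@@H:1]1OC(F)(F)F`. The step drawn here, read from left to right, is a 1,3-dipolar cycloaddition of a nitrone to an alkene.

I take the nitrone. C7 is a methylene end, double-bonded to N5. N5 carries the phenyl ring and a formal plus charge. O2 is bonded to N5 and carries a formal minus charge. Now the alkene. C4 and C1 share the double bond. C4 carries the methyl group. C1 carries the trifluoromethoxy group, joined through its oxygen.

Now the right-hand side. C7 is bonded to C4. O2 is bonded to C1. N5 keeps O2, C7 and the phenyl ring. So the product holds a ring of five atoms: C7, N5, O2, C1, C4. Two bonds form, C7-C4 and O2-C1. C7-N5 drops to a single bond. C4-C1 drops to a single bond. The formal charges on N5 and O2 are gone on the right. The phenyl ring stays as drawn on both sides. The methyl group stays on C4. The trifluoromethoxy group stays on C1. C7 stays a methylene group, now bonded to N5 and C4. The methyl group is my reference for the shape of the transition state, and that shape is exo.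

Next I need a scale for energies and for bonds. Energies are given in electronic energy at B3LYP-D3(BJ)/def2-SVP in the gas phase and a barrier is counted from the complex of the two partners, unless something else is named. The bond orders are of Wiberg's kind, in the IAO basis and the charges are IAO charges.

The atoms to watch are C7 and C4, and O2 and C1. 4% into the stretch of the path in which the bonds change, the electronic energy at B3LYP-D3(BJ)/def2-SVP in the gas phase stands at 4.6 kcal/mol above the complex of the two partners; C7-C4 is 2.73 Å long (bond order 0.06), O2-C1 is 2.56 Å long (0.06).

Where does the transition state lie? The transition state lies at 42% of the stretch of the path in which the bonds change. How high does it stand? I find a barrier of 11.2 kcal/mol in electronic energy above the complex of the two partners at B3LYP-D3(BJ)/def2-SVP in the gas phase. Recomputed on the same geometry, the climb comes out as a barrier of 14.6 kcal/mol in electronic energy above the complex of the two partners at ωB97M-V/def2-TZVP//B3LYP-D3(BJ)/def2-SVP in the gas phase.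

Is the transition state early or late? Early or late is judged here by the bond orders: on average the two forming bonds have come 33% of their way at the transition state (early under 40%, late over 60%), which makes it early; the place on the way, in per cent of the stretch, is a second measure. The path runs in one stage.

Once more I turn to C7-C4 and O2-C1, the two bonds of the new ring. 99% into the stretch of the path in which the bonds change, the electronic energy at B3LYP-D3(BJ)/def2-SVP in the gas phase stands at 26.8 kcal/mol below the complex of the two partners; C7-C4 is 1.55 Å long (bond order 0.97), O2-C1 is 1.51 Å long (0.90). The point at 99% of that stretch is not the path's end: its energy stands 6.4 kcal/mol above the minimum at the product end of the path. The calculation gives a -33.2 kcal/mol reaction energy in electronic energy between the minima at the two ends of the path at B3LYP-D3(BJ)/def2-SVP in the gas phase.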